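What barrier does the calculation give for the isomerisation of the amino aldehyde below, where does this step stand among the steps of its class, and what allowance does that leave for a next step of the class?

In the reactant `C[C@@:2](N)(C[CH:9]=[CH2:5])[CH:1]=O`, C2 bears no hydrogen: it carries a methyl group, an amino group, the aldehyde carbon C1 and the methylene group of an allyl chain, whose double bond joins C9 to the terminal carbon C5. The product is `C[C@@:2]1(N)C[C@H:9]1[CH2:5][CH:1]=O`. By its class are meant the steps of two public data sets, computed anew, that share its pattern of bonds formed, broken and changed in order between the same elements.

C1 bears one hydrogen and the aldehyde oxygen, and its remaining bond goes to C2. C9 bears one hydrogen and C5 bears two, and the double bond between them is the one unsaturated carbon-carbon link in the molecule. An unlabelled methylene carbon stands between C2 and C9, which places these two atoms one atom apart in the chain. The methyl group and the amino group stay on C2, and the oxygen stays on C1.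

The two drawings give the changes. The C2-C1 bond breaks, and the aldehyde group leaves C2. The C1-C5 bond forms, and the aldehyde group is now attached to C5. The C2-C9 bond forms. The C9-C5 bond drops to a single bond. At the saddle point the reacting atoms C2, C9, C5 and C1 form a ring of four atoms.

New in the product is a three-membered ring of C2, C9 and the methylene carbon: C2 bears the methyl and amino groups, and C9 bears one hydrogen and the chain from C5 to the aldehyde group.

Geometries from B3LYP-D3(BJ)/def2-SVP; on them electronic energies in the gas phase, barriers from the minimum at the reactant end of the path. This step's barrier reads 66.2 kcal/mol at B3LYP/def2-SVP and 65.8 kcal/mol at B3LYP-D3(BJ)/def2-SVP, a move by -0.4 kcal/mol. Eight of ten of the 256 steps of its class computed alike show a move between -1.8 kcal/mol and +0.2 kcal/mol, with a median of -0.5 kcal/mol: this step lies inside that span. Between B3LYP/def2-SVP and B3LYP-D3(BJ)/def2-SVP the class's median move is small, -0.5 kcal/mol: on a next step of this class computed alike it is the allowance that counts: 1.3 kcal/mol around the barrier at B3LYP/def2-SVP with the median added, as in eight of ten or more of these steps. For this step the sum is 65.7 kcal/mol and the barrier at B3LYP-D3(BJ)/def2-SVP 65.8 kcal/mol: 0.1 kcal/mol apart, within the allowance; without the median added the miss is 0.4 kcal/mol; this step is itself among the 256 steps counted.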